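The 3-pyridyl member: `O=[C:1]1[CH:9]=[CH:2][C@H:7]1c1cccnc1>>O=[C:1]=[CH:9]/[CH:2]=[CH:7]/c1cccnc1`. The (trimethylsilyl)methyl member: `C[Si](C)(C)C[C@H:7]1[CH:2]=[CH:9][C:1]1=O>>C[Si](C)(C)C/[CH:7]=[CH:2]/[CH:9]=[C:1]=O`. As drawn, from left to right, either reaction is an electrocyclic ring opening of a cyclobutenone to a vinylketene.

Same in both: the core is a four-membered carbon ring holding a ketone and a ring alkene. Going round it by the labels, C1 is the carbonyl carbon, C9 and C2 are the alkene carbons, each with one hydrogen, and C7 is the saturated ring carbon, bonded to C1 and C2 and carrying one hydrogen and the substituent. C1-C7 breaks, and that opens the ring. No new bond forms between atoms that were apart. C1-C9 rises to a double bond, C2-C7 rises to a double bond, and C9-C2 drops to a single bond. The one changed group sits directly on C7, which is itself an end of the breaking bond. The 3-pyridyl group is a six-membered ring with one nitrogen. In the 3-pyridyl member, C7 is bonded to a carbon of that ring. In the (trimethylsilyl)methyl member, C7 carries a methylene carbon, and that methylene carries a silicon with three methyl groups. Each product is an open chain: C1 is doubly bonded to oxygen and to C9, and the chain runs through C2 to C7, which keeps its group.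

The geometries come from the gas phase for both media; gaps of 1.0 kcal/mol or less are left uncalled; either member's barrier starts from the reactant at its lowest located minimum; the kind of energy and the level stay the same throughout: electronic energy, at B3LYP-D3(BJ)/def2-SVP. In the gas phase, the 3-pyridyl member has a barrier of 18.7 kcal/mol and the (trimethylsilyl)methyl member one of 23.0 kcal/mol; the 3-pyridyl member's is the lower by 4.3 kcal/mol. In a conductor-like polarizable continuum model of toluene one finds a barrier of 19.4 kcal/mol for the 3-pyridyl member and of 23.5 kcal/mol for the (trimethylsilyl)methyl member, a gap of 4.1 kcal/mol with the 3-pyridyl member as the lower. With the change of medium the 3-pyridyl member's barrier moves by +0.7 kcal/mol and the (trimethylsilyl)methyl member's by +0.5 kcal/mol; the gap, the (trimethylsilyl)methyl member's barrier less the 3-pyridyl member's, goes from +4.3 kcal/mol to +4.1 kcal/mol: a move of 0.2 kcal/mol. Among 350 counted pairs that 307 reactions of the class form, the sizes of the moves have these medians: 0.8 kcal/mol for a barrier, 0.2 kcal/mol for a gap; for eight of ten gaps the move is 0.4 kcal/mol or less; of the 237 pairs whose gap is called in the gas phase, the order in the conductor-like model of toluene is the same in 224, the reverse in none and too close to call in 13; this pair is one of those counted. Should a further pair of this class come up, carry the gap over from the gas phase to the conductor-like model of toluene unchanged and allow 0.4 kcal/mol, which covers eight cases of ten; the barriers themselves move at least twice as far: 0.8 kcal/mol in the median against 0.2 kcal/mol; these numbers leave aside how near the continuum model comes to the truth. This pair's own move of the gap, 0.2 kcal/mol, lies within the 0.4 kcal/mol that covers eight cases of ten; the pair's order holds: the 3-pyridyl member has the lower barrier in the gas phase and in the conductor-like model of toluene.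

How often such an estimate holds was counted on some computed cases of the class; for further cases it may hold less often.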